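`O=[C:6]=[CH:5]Cl.COC(OC)[CH:8]=[O:7]>>COC(OC)[C@H:8]1[C@H:5](Cl)[C:6](=O)[O:7]1`

`O=[C:6]=[CH:5]Cl.FC(F)(F)c1cccc([CH:8]=[O:7])c1>>O=[C:6]1[C@H:5](Cl)[C@@H:8](c2cccc(C(F)(F)F)c2)[O:7]1`

Read from left to right, both reactions drawn here are of one class: each is a [2+2] cycloaddition of a ketene with a carbonyl compound to a beta-lactone.

What stays the same in both reactions is the ketene and the way it joins an aldehyde. The ketene is chloroketene: C6 is double-bonded to its own oxygen and to C5, and C5 carries a hydrogen and a chlorine. The partner in each case is an aldehyde, with C8 double-bonded to O7 and carrying one hydrogen. Two bonds form: C5-C8 and C6-O7. No bond breaks outright. C5-C6 drops to a single bond, and C8-O7 drops to a single bond. C6 keeps its own oxygen as a carbonyl group.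

The one group that is changed sits directly on C8, an atom that gains a bond. In the dimethoxymethyl member, the aldehyde is dimethoxyacetaldehyde, and the group on C8 is a carbon holding one hydrogen and two methoxy groups. In the 3-(trifluoromethyl)phenyl member, the aldehyde is a benzaldehyde, and the group on C8 is a benzene ring with a trifluoromethyl group at the meta position.

Each product is a beta-lactone, a four-membered ring of three carbons and one oxygen. Its ring runs C5, C6, O7, C8, with the chlorine on C5, the carbonyl group at C6 and the changed group on C8.

The zero of both barriers is the separated molecules; the kind of energy and the medium stay the same throughout: electronic energy, in the gas phase; no lower barrier is named where the two lie within 1.0 kcal/mol; one set of geometries, from B3LYP-D3(BJ)/def2-SVP, serves both levels.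

The dimethoxymethyl member's barrier stands at 10.0 kcal/mol and the 3-(trifluoromethyl)phenyl member's at 9.8 kcal/mol at B3LYP-D3(BJ)/def2-SVP; with 0.2 kcal/mol between the two, the barriers are too close to call.

At ωB97M-V/def2-TZVP the calculation gives 14.6 kcal/mol for the dimethoxymethyl member and 16.4 kcal/mol for the 3-(trifluoromethyl)phenyl member: the two lie 1.8 kcal/mol apart, and the dimethoxymethyl member has the lower barrier.

Going from B3LYP-D3(BJ)/def2-SVP to ωB97M-V/def2-TZVP, the barrier of the dimethoxymethyl member moves by +4.6 kcal/mol, that of the 3-(trifluoromethyl)phenyl member by +6.6 kcal/mol; the gap, the 3-(trifluoromethyl)phenyl member's barrier less the dimethoxymethyl member's, goes from -0.2 kcal/mol to +1.8 kcal/mol: a move of 2.0 kcal/mol.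

Among 461 counted pairs that 357 reactions of the class form, by size, the median move is 4.7 kcal/mol for a barrier and 0.7 kcal/mol for a gap, and eight gaps of ten move by 1.5 kcal/mol or less; the order that is called at B3LYP-D3(BJ)/def2-SVP, in 338 pairs, stands at ωB97M-V/def2-TZVP in 306, is turned round in 4 and is too close to call in 28; this pair is one of those counted.

With a further pair of the class in view, the gap at B3LYP-D3(BJ)/def2-SVP carries over to ωB97M-V/def2-TZVP as it is, within 1.5 kcal/mol in eight cases of ten; the barriers themselves move at least twice as far: 4.7 kcal/mol in the median against 0.7 kcal/mol; these numbers leave aside how near either level comes to the truth.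

Worked on this pair: a move of 2.0 kcal/mol, beyond the 1.5 kcal/mol that eight of ten keep; at B3LYP-D3(BJ)/def2-SVP the two are too close to call; at ωB97M-V/def2-TZVP the dimethoxymethyl member has the lower barrier.

How often such an estimate holds was counted on some computed cases of the class; for further cases it may hold less often.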